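`CC(C)/[CH:7]=[S+:3]/[O-:5].NC(=O)[CH:1]=[CH2:4]`

An isopropyl group sits on C7 and an amide group sits on C1 in `CC(C)/[CH:7]=[S+:3]/[O-:5].NC(=O)[CH:1]=[CH2:4]>>CC(C)[C@H:7]1[S:3][O:5][C@@H:1](C(N)=O)[CH2:4]1`. C7 also carries one hydrogen and is doubly bonded to S3, and O5 is bonded to S3. S3 bears the formal positive charge and O5 the formal negative one. C1 is the alkene carbon with the amide group, and C4 is the methylene end of that alkene.

As drawn, from left to right, this step is a 1,3-dipolar cycloaddition of a sulfine (a thiocarbonyl oxide) to an alkene.

Two bonds form, C7-C4 and O5-C1, and the drawn product has a ring of five atoms: C7, S3, O5, C1 and C4. C7-S3 drops to a single bond, and C4-C1 drops to a single bond.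

Where does the calculation locate the saddle point? It was found at B3LYP-D3(BJ)/def2-SVP, and there its reacting atoms form a ring of five atoms, endo, with the amide carbonyl group s-cis to the reacting C4-C1 double bond. The minima on both sides were optimised at that level too, and every other level named below is a single point on those geometries. How high is the barrier at each level, and how far does each number stand from the one at the geometry's own level?

For the energies, barriers are counted from the separated molecules; unless something else is named they are given in electronic energy, in the gas phase, at B3LYP-D3(BJ)/def2-SVP. The geometry's own level gives a barrier in electronic energy above the separated molecules at B3LYP-D3(BJ)/def2-SVP in the gas phase that comes to 2.3 kcal/mol.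

What do the single points give? The first of them yields a barrier in electronic energy above the separated molecules at PBE0-D3(BJ)/def2-SVP//B3LYP-D3(BJ)/def2-SVP in the gas phase that comes to 1.6 kcal/mol. The same saddle point has a barrier in electronic energy above the complex of the two partners at PBE0-D3(BJ)/def2-SVP//B3LYP-D3(BJ)/def2-SVP in the gas phase that comes to 11.9 kcal/mol. The depth of the complex is no sharp number here: in a double-zeta basis close partners borrow each other's basis functions, and that lowers both the complex and the transition state by a few kcal/mol against the separated molecules.

And the other three levels, taken by name? Next comes a barrier in electronic energy above the separated molecules at PBE0-D3(BJ)/def2-TZVP//B3LYP-D3(BJ)/def2-SVP in the gas phase that comes to 10.3 kcal/mol. The third single point yields a barrier in electronic energy above the separated molecules at ωB97X-D/def2-SVP//B3LYP-D3(BJ)/def2-SVP in the gas phase that comes to 7.7 kcal/mol. The fourth gives a barrier in electronic energy above the separated molecules at ωB97X-D/6-311+G(d,p)//B3LYP-D3(BJ)/def2-SVP in the gas phase that comes to 11.8 kcal/mol.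

What energy does the whole step release at each level? The calculation at the geometry's own level has a -48.4 kcal/mol reaction energy in electronic energy between the separate, relaxed molecules of the two sides at B3LYP-D3(BJ)/def2-SVP in the gas phase. The single points then yield a -55.5 kcal/mol reaction energy in electronic energy between the separate, relaxed molecules of the two sides at PBE0-D3(BJ)/def2-SVP//B3LYP-D3(BJ)/def2-SVP in the gas phase and a -37.3 kcal/mol reaction energy in electronic energy between the separate, relaxed molecules of the two sides at PBE0-D3(BJ)/def2-TZVP//B3LYP-D3(BJ)/def2-SVP in the gas phase. The remaining two are a -53.5 kcal/mol reaction energy in electronic energy between the separate, relaxed molecules of the two sides at ωB97X-D/def2-SVP//B3LYP-D3(BJ)/def2-SVP in the gas phase and a -44.7 kcal/mol reaction energy in electronic energy between the separate, relaxed molecules of the two sides at ωB97X-D/6-311+G(d,p)//B3LYP-D3(BJ)/def2-SVP in the gas phase.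

How far does each barrier stand from the one at the geometry's own level? Taking the single points in the same order, in electronic energy in the gas phase, the change from B3LYP-D3(BJ)/def2-SVP to PBE0-D3(BJ)/def2-SVP//B3LYP-D3(BJ)/def2-SVP moves the barrier, counted from the separated molecules, by 0.7 kcal/mol, which counts as about the same. Next, in electronic energy in the gas phase, the change from B3LYP-D3(BJ)/def2-SVP to PBE0-D3(BJ)/def2-TZVP//B3LYP-D3(BJ)/def2-SVP raises the barrier, counted from the separated molecules, by 8.1 kcal/mol. For the third single point, in electronic energy in the gas phase, the change from B3LYP-D3(BJ)/def2-SVP to ωB97X-D/def2-SVP//B3LYP-D3(BJ)/def2-SVP raises the barrier, counted from the separated molecules, by 5.5 kcal/mol. And for the fourth, in electronic energy in the gas phase, the change from B3LYP-D3(BJ)/def2-SVP to ωB97X-D/6-311+G(d,p)//B3LYP-D3(BJ)/def2-SVP raises the barrier, counted from the separated molecules, by 9.5 kcal/mol. Outside that comparison, ωB97M-V/def2-TZVP, which benchmarks usually find more accurate, gives this step a barrier of 14.2 kcal/mol above the separated molecules and a reaction energy of -37.8 kcal/mol on the same geometries.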